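`CN(C)C(=O)c1ccccc1-[c:7]1[n:4][n:6][n:2](C)[n:1]1`

Two bonds have to break, C7-N4 and N2-N6, in `CN(C)C(=O)c1ccccc1-[c:7]1[n:4][n:6][n:2](C)[n:1]1>>CN(C)C(=O)c1ccccc1[C:7]#[N+:1][N-:2]C.[N:4]#[N:6]`. None has to be made between atoms that stand apart. I read the ring. It has five members: C7, N4, N6, N2 and N1. Four of them are nitrogen and one is carbon. N2 carries the methyl group. C7 carries the benzene ring, and the dimethylamide group stands on the neighbouring carbon of that benzene ring. I cut C7-N4. I cut N2-N6. That frees N4 and N6 as dinitrogen, drawn with a triple bond. What stays behind is an open chain: the benzene ring on C7, C7 tied to N1 by a triple bond, N1 tied to N2, and the methyl group on N2. N1 is drawn with a positive charge and N2 with a negative one. As drawn, from left to right, this step is a loss of dinitrogen from a 2,5-disubstituted tetrazole to a nitrile imine.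

That settles the drawing. The energies are still open. How high is the saddle point? How much energy lies between the two sides? How far do these numbers differ from one level to another?

The saddle point and the minima on both sides were optimised at B3LYP-D3(BJ)/def2-SVP in gas phase, and I start there. Every other level I take is a single point on those geometries. For the energies, unless something else is named, an energy here is an electronic energy at B3LYP-D3(BJ)/def2-SVP in the gas phase, and a barrier is counted from the reactant at its lowest located minimum. The step needs a barrier in electronic energy above the reactant at its lowest located minimum at B3LYP-D3(BJ)/def2-SVP in the gas phase that comes to 41.9 kcal/mol. The calculation gives a 23.7 kcal/mol reaction energy in electronic energy between the separate, relaxed molecules of the two sides at B3LYP-D3(BJ)/def2-SVP in the gas phase.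

I keep the basis set and change the functional. Now the step carries a barrier in electronic energy above the reactant at its lowest located minimum at B3LYP/def2-SVP//B3LYP-D3(BJ)/def2-SVP in the gas phase that comes to 43.4 kcal/mol. Its two sides stand at a 21.8 kcal/mol reaction energy in electronic energy between the separate, relaxed molecules of the two sides at B3LYP/def2-SVP//B3LYP-D3(BJ)/def2-SVP in the gas phase. Set against B3LYP-D3(BJ)/def2-SVP, B3LYP/def2-SVP//B3LYP-D3(BJ)/def2-SVP raises the barrier, counted from the reactant at its lowest located minimum, by 1.5 kcal/mol, both in electronic energy in the gas phase.

Next I go back to the functional I started with and change the basis set. The climb comes out as a barrier in electronic energy above the reactant at its lowest located minimum at B3LYP-D3(BJ)/6-31G(d)//B3LYP-D3(BJ)/def2-SVP in the gas phase that comes to 40.4 kcal/mol. For the two sides I have a 24.1 kcal/mol reaction energy in electronic energy between the separate, relaxed molecules of the two sides at B3LYP-D3(BJ)/6-31G(d)//B3LYP-D3(BJ)/def2-SVP in the gas phase. Set against B3LYP-D3(BJ)/def2-SVP, B3LYP-D3(BJ)/6-31G(d)//B3LYP-D3(BJ)/def2-SVP lowers the barrier, counted from the reactant at its lowest located minimum, by 1.4 kcal/mol, both in electronic energy in the gas phase.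

I change the basis set again. The step now needs a barrier in electronic energy above the reactant at its lowest located minimum at B3LYP-D3(BJ)/def2-TZVP//B3LYP-D3(BJ)/def2-SVP in the gas phase that comes to 38.6 kcal/mol. Computed for the two sides, there is a 16.6 kcal/mol reaction energy in electronic energy between the separate, relaxed molecules of the two sides at B3LYP-D3(BJ)/def2-TZVP//B3LYP-D3(BJ)/def2-SVP in the gas phase. Set against B3LYP-D3(BJ)/def2-SVP, B3LYP-D3(BJ)/def2-TZVP//B3LYP-D3(BJ)/def2-SVP lowers the barrier, counted from the reactant at its lowest located minimum, by 3.3 kcal/mol, both in electronic energy in the gas phase.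

One functional remains, and I keep this basis set for it. The climb here is a barrier in electronic energy above the reactant at its lowest located minimum at M06-2X/def2-TZVP//B3LYP-D3(BJ)/def2-SVP in the gas phase that comes to 48.7 kcal/mol. The two sides come with a 20.9 kcal/mol reaction energy in electronic energy between the separate, relaxed molecules of the two sides at M06-2X/def2-TZVP//B3LYP-D3(BJ)/def2-SVP in the gas phase. Set against B3LYP-D3(BJ)/def2-SVP, M06-2X/def2-TZVP//B3LYP-D3(BJ)/def2-SVP raises the barrier, counted from the reactant at its lowest located minimum, by 6.9 kcal/mol, both in electronic energy in the gas phase.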